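`N#C[C:3]([CH:7]=[CH2:5])=[CH2:1].C=CC(=O)[CH:4]=[CH2:8]`

Today we look at one position, the carbon C3, and at the four groups tried there: cyano, chloro, fluoro and bromo. Write the four starting molecules side by side: `C=CC(=C)C#N` with the cyano group, `C=CC(=C)Cl` with chlorine, `C=CC(=C)F` with fluorine and `C=CC(=C)Br` with bromine. Each one meets the same partner, `C=CC(=O)C=C`.

What do all four members share? Take the cyano case as your drawn example: `N#C[C:3]([CH:7]=[CH2:5])=[CH2:1].C=CC(=O)[CH:4]=[CH2:8]>>C=CC(=O)[C@@H:4]1[CH2:1][C:3](C#N)=[CH:7][CH2:5][CH2:8]1`. You can read the whole change off this line, and the labels carry over to the other three. Two bonds form, C5-C8 and C1-C4. No bond breaks outright. Now follow the double bonds. C3-C1 drops to a single bond. C5-C7 drops to a single bond. C8-C4 drops to a single bond as well. C7-C3 rises to a double bond. At the transition state, the reacting atoms form a ring of six atoms in every member. The product, here `C=CC(=O)[C@H]1CCC=C(C#N)C1`, keeps that ring as a six-membered carbocycle, and the second vinyl arm of the partner stays as drawn, beside the carbonyl group.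

Where does the varied group sit relative to all this? It sits on C3, and C3 is bonded to C1 and C7. C3 is an end of neither new bond. Its neighbour C1 is one end of C1-C4. C5, the end of the other new bond, stands two bonds away from C3 along the chain. On the partner, C4 carries the carbonyl carbon, and C8 is a bare methylene end.

How do the members sort as drawn? Chloro, fluoro and bromo each put a single halogen atom on C3, and that atom carries nothing further. Cyano puts a carbon on C3, and that carbon is triple-bonded to a nitrogen. Ring size gives you no way to sort them, as all four have the same ring.

That leaves three open questions. How high is the barrier for each group? Which other quantity changes from member to member? And how far has each new bond come at the transition state?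

Let us take the energies. From here on, energies are given in electronic energy at ωB97M-V/def2-TZVP//B3LYP-D3(BJ)/def2-SVP in the gas phase, unless something else is named, and a barrier is counted from the separated molecules.

Start with one pair of members. The barrier in electronic energy above the separated molecules at ωB97M-V/def2-TZVP//B3LYP-D3(BJ)/def2-SVP in the gas phase for the cyano member, 14.1 kcal/mol, and that for the chloro member, 15.0 kcal/mol, are about the same. In the other pair, the barrier in electronic energy above the separated molecules at ωB97M-V/def2-TZVP//B3LYP-D3(BJ)/def2-SVP in the gas phase for the bromo member, 14.7 kcal/mol, is lower than that for the fluoro member, 16.0 kcal/mol. How wide is the whole spread? The series covers a range of 1.9 kcal/mol between the lowest and the highest value of the barrier in electronic energy above the separated molecules at ωB97M-V/def2-TZVP//B3LYP-D3(BJ)/def2-SVP in the gas phase in the series. Beside it stands a range of 2.0 kcal/mol between the lowest and the highest value of the barrier in electronic energy above the separated molecules at B3LYP-D3(BJ)/def2-SVP in the gas phase in the series.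

Now for the other quantities, one at a time. Begin with a length, and choose the new bond whose end C1 stands next to the varied position. In rising order of the length of C1-C4 at the transition state: the cyano member, 2.47 Å; the bromo member, 2.53 Å, and the chloro member, 2.53 Å, about the same; the fluoro member, 2.57 Å.

And the other new bond, C5-C8? The optimised structures have C5-C8 at 2.12 Å at the transition state of the cyano member and C5-C8 at 2.06 Å at the transition state of the chloro member. Beside these you have C5-C8 at 2.03 Å at the transition state of the fluoro member and C5-C8 at 2.07 Å at the transition state of the bromo member.

A length is one measure. What do you use to say how far a bond has come? You use its bond order, and bond orders are Wiberg bond orders in the IAO basis, at B3LYP-D3(BJ)/def2-SVP. Where on the path do these saddle points stand? The transition state is early in all four members.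

Go through the members one by one, beginning with the cyano group. C5-C8 stands at 42% of its change in bond order at the transition state of the cyano member, and C1-C4 stands at 25% of its change in bond order. Put as a plain statement, at the transition state of the cyano member, C5-C8 is further along than C1-C4. Chlorine on C3 comes next. C5-C8 stands at 46% of its change in bond order at the transition state of the chloro member, and C1-C4 stands at 24% of its change in bond order. Then fluorine. C5-C8 stands at 48% of its change in bond order at the transition state of the fluoro member, and C1-C4 stands at 22% of its change in bond order. Here too, at the transition state of the fluoro member, C5-C8 is further along than C1-C4. Bromine remains. C5-C8 stands at 46% of its change in bond order at the transition state of the bromo member, and C1-C4 stands at 24% of its change in bond order.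

One quantity is still open, and it belongs to the two ends of the reaction arrow. What does the whole step come to, from the separate molecules to the ring? The calculation arrives at a reaction energy of -48.5 kcal/mol in electronic energy between the separate, relaxed molecules of the two sides at ωB97M-V/def2-TZVP//B3LYP-D3(BJ)/def2-SVP in the gas phase for the cyano member. Next comes a reaction energy of -48.5 kcal/mol in electronic energy between the separate, relaxed molecules of the two sides at ωB97M-V/def2-TZVP//B3LYP-D3(BJ)/def2-SVP in the gas phase for the bromo member. Beside these stands a reaction energy of -48.3 kcal/mol in electronic energy between the separate, relaxed molecules of the two sides at ωB97M-V/def2-TZVP//B3LYP-D3(BJ)/def2-SVP in the gas phase for the chloro member. Then there is a reaction energy of -47.4 kcal/mol in electronic energy between the separate, relaxed molecules of the two sides at ωB97M-V/def2-TZVP//B3LYP-D3(BJ)/def2-SVP in the gas phase for the fluoro member.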